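The first molecule, `[CH:5]#[N+:2][CH2-:8]`, is a chain of three heavy atoms. The central N2 carries a formal positive charge, the methylene end C8 a formal negative one, and C5 at the other end holds a single hydrogen. The second molecule, `C[N:3](C)/[CH:7]=[CH:4]/C=O`, has a carbon-carbon double bond between C7 and C4. A dimethylamino group sits on C7 through N3, and an aldehyde group sits on C4.

What must happen to reach `C[N:3](C)[C@H:7]1[CH:5]=[N:2][CH2:8][C@@H:4]1C=O`? C5-C7 forms and C8-C4 forms, so the three atoms of one molecule and the two alkene carbons of the other close a five-membered ring. C7-C4 drops to a single bond in the same step, and C5-N2 drops from a triple to a double bond. The amino group and the aldehyde group end up on neighbouring ring carbons. At the saddle point the aldehyde carbonyl group is s-cis to the reacting C7-C4 double bond.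

How high is the barrier of this step, and how does the answer depend on the kind of energy in which it is quoted? One convention comes before any number: energies are given in electronic energy at ωB97M-V/def2-TZVP//B3LYP-D3(BJ)/def2-SVP in the gas phase, unless something else is named, and a barrier is counted from the separated molecules.

On the bare potential surface the calculation finds a 6.8 kcal/mol barrier in electronic energy above the separated molecules at ωB97M-V/def2-TZVP//B3LYP-D3(BJ)/def2-SVP in the gas phase.

What does the vibrational ground state add? With the zero-point term included, the same saddle point shows an 8.2 kcal/mol barrier in electronic energy with zero-point energy above the separated molecules at ωB97M-V/def2-TZVP//B3LYP-D3(BJ)/def2-SVP in the gas phase.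

The next kind is the enthalpy. The enthalpy of activation is the difference in enthalpy between the transition state and the starting molecules, which means the electronic energy difference together with zero-point and thermal contributions. For this step, going from electronic energy to enthalpy at B3LYP-D3(BJ)/def2-SVP in the gas phase moves the barrier, counted from the separated molecules, by 0.6 kcal/mol, which counts as about the same.

What becomes of the number once two molecules are counted as joining into one species? In the harmonic treatment, going from electronic energy to free energy (harmonic, 1 atm) at B3LYP-D3(BJ)/def2-SVP in the gas phase raises the barrier, counted from the separated molecules, by 13.6 kcal/mol. The resulting value is a 20.4 kcal/mol barrier in free energy (harmonic, 1 atm) above the separated molecules at ωB97M-V/def2-TZVP//B3LYP-D3(BJ)/def2-SVP in the gas phase.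

Which standard state is meant? Referred to the other concentration, the step has an 18.6 kcal/mol barrier in free energy (harmonic, 1 M) above the separated molecules at ωB97M-V/def2-TZVP//B3LYP-D3(BJ)/def2-SVP in the gas phase.

One question is left: how are the softest vibrations handled? With the alternative treatment of these modes the computed result is a 20.8 kcal/mol barrier in free energy (low modes after Grimme, 1 atm) above the separated molecules at ωB97M-V/def2-TZVP//B3LYP-D3(BJ)/def2-SVP in the gas phase.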